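Start with the ring of atoms in which the bonds change, and read it off this reaction: `[CH:4]#[N+:9][NH-:8].O=[N+]([O-])/[CH:7]=[CH:2]/C1CC1>>O=[N+]([O-])[C@@H:7]1[CH:4]=[N:9][NH:8][C@H:2]1C1CC1`. At the transition state the reacting atoms form a ring of five. Which five? Three come from the three-atom partner `[CH:4]#[N+:9][NH-:8]`: C4, N9 and N8. C4 carries one hydrogen and a triple bond to N9. N9 bears a formal plus charge and is joined to N8, which carries one hydrogen and a formal minus charge. The other two come from `O=[N+]([O-])/[CH:7]=[CH:2]/C1CC1`: C7 and C2, the carbons of its double bond. C7 carries the nitro group and C2 carries the cyclopropyl group, whose three-membered ring stands unchanged in both drawings.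

Where can the partners join? The three-atom partner has two ends, C4 and N8, and the other partner has two ends, C7 and C2. Two ends can meet two ends in two ways. Which way does the drawing take? C4 meets C7 and N8 meets C2, so the nitro group stands on the ring carbon next to C4 and the cyclopropyl group on the ring carbon next to N8.

What must change at these atoms? C4-C7 forms and N8-C2 forms, in the same step. C7-C2 drops to a single bond. C4-N9 is drawn triple on the left and double on the right. Nothing leaves: every atom of the two reactants stands in the product, `O=[N+]([O-])[C@@H:7]1[CH:4]=[N:9][NH:8][C@H:2]1C1CC1`. That product is a five-membered ring, running C7, C4, N9, N8, C2 and back to C7, with stereocentres drawn at C7 and C2. The formal charges on N9 and N8 are gone.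

How high is the barrier to this joining of the ends?

No structure was relaxed in a solvent: each number there rests on single points at the gas-phase geometries and is set against the gas phase; energies are electronic, at B3LYP-D3(BJ)/def2-SVP, the barrier counted from the complex of the two partners; 0.5 kcal/mol or less counts as about the same. For this step the calculation finds a barrier of 11.7 kcal/mol in the gas phase. With the conductor-like model, acetonitrile lowers the barrier by 1.3 kcal/mol; toluene lowers it by 0.7 kcal/mol. With SMD, acetonitrile lowers the barrier by 1.4 kcal/mol; toluene lowers it by 0.8 kcal/mol. The conductor-like model and SMD lie within 0.5 kcal/mol of each other in the barrier, for each solvent. The charges are IAO charges. The labelled atoms are C4, N9 and N8 of the three-atom partner and C7 and C2 of the other partner, and at them C4-C7 and N8-C2 form, C7-C2 drops to a single bond, and C4-N9 goes from triple as drawn to double as drawn. Signs aside, the labelled atoms bear 0.24 e less charge at the transition state than at the reactant end of the path. Take 100 steps computed alike whose labelled atoms bear over 0.10 e less charge, signs aside, at the transition state: acetonitrile in the conductor-like model lowers the barrier in 31 of them, leaves it about the same in 37 and raises it in 32; this step is among the 31 with the lower barrier; in SMD acetonitrile lowers this step's barrier.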